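Look at the reactant with me, `C/[CH:1]=[CH:7]/[C:3](=O)[CH:9]=O`, and read off what sits where. C1 is an alkene carbon that bears a methyl group and a hydrogen. Its partner in the double bond is C7, and C7 is bonded to the ketone carbon C3. C3 in turn is bonded to C9, the carbon of a formyl group. So you have four carbons in a row, C1, C7, C3 and C9, and these four make up the ring of reacting atoms at the saddle point.

Which bonds change? Set reactant and product side by side in `C/[CH:1]=[CH:7]/[C:3](=O)[CH:9]=O>>C[CH:1]([CH:9]=O)[CH:7]=[C:3]=O`. The bond C3-C9 breaks, and a new bond C9-C1 forms. C7-C1 drops to a single bond, and C3-C7 rises to a double bond. In the product C3 is the middle carbon of a ketene unit, and C1 is a saturated carbon with a methyl group, a formyl group, a hydrogen and C7 on it.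

Is there a fork, then? The list of changing bonds is identical for both channels. Channel 1 writes its product as `C[CH:1]([CH:9]=O)[CH:7]=[C:3]=O`, with nothing said about the configuration at C1. Channel 2 writes `C[C@H:1]([CH:9]=O)[CH:7]=[C:3]=O`, with a stereodescriptor on C1. Even so, the two channels are one and the same reaction, which gives both enantiomers, and any gap between their numbers comes only from the shapes of the structures computed, not from the hand or stereo mark drawn.

What would you say about the barriers from the drawings alone? The forecaster reasoned that the pair is one reaction written twice. It reasoned that the reactant has no stereocentre, so that the formyl group could reach C1 from either side under the same circumstances. The two saddle points were expected to be mirror images, and mirror images should have equal energies. Any gap that remained would, in the forecaster's view, come only from small differences in how each saddle point was optimised.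

Now the saddle points themselves. For channel 1 the calculation gives lengths of 2.25 Å for C9-C1 and 2.07 Å for C3-C9 at the transition state of channel 1. For channel 2 it gives lengths of 2.09 Å for C9-C1 and 2.00 Å for C3-C9 at the transition state of channel 2. Put the forming bond of the two channels side by side: C9-C1 at the transition state of channel 1, 2.25 Å, is longer than that bond at the transition state of channel 2, 2.09 Å. The breaking bond likewise: C3-C9 at the transition state of channel 1, 2.07 Å, is longer than that bond at the transition state of channel 2, 2.00 Å.

Do the charges set the channels apart? A word on definitions: bond orders are Wiberg bond orders in the IAO basis and charges are IAO charges, at B3LYP-D3(BJ)/def2-SVP on the data set's geometries. By the calculation, the two channels are about the same in the charge on C9, the charge on C3 and the charge on C1, all at the transition state. On the position of the saddle points, the transition state is central in both channels.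

You now need the energies, and a convention comes with them: unless something else is named, an energy here is an electronic energy at B3LYP-D3/TZVP in the gas phase, and a barrier is counted from the reactant as the data set optimised it on its own. The energies are the RGD1 data set's own, at B3LYP-D3/TZVP; the set assigned each saddle point to its reaction with a trained classifier and reports no path followed from any of them at a DFT level; bond orders and charges are ours, at B3LYP-D3(BJ)/def2-SVP on the data set's geometries. For the two sides of the reaction the calculation finds that the reaction energy in electronic energy at B3LYP-D3/TZVP in the gas phase (between the molecules of the two sides, each as the data set optimised it on its own) on channel 1, 3.8 kcal/mol, and that on channel 2, 3.8 kcal/mol, are about the same.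

How high is the climb? On the two barriers: the blind forecast that the two barriers would come out about the same holds: the barrier in electronic energy at B3LYP-D3/TZVP in the gas phase (above the reactant as the data set optimised it on its own) on channel 1, 71.2 kcal/mol, and that on channel 2, 71.3 kcal/mol, are about the same. For the gap the calculation finds that the barrier in electronic energy at B3LYP-D3/TZVP in the gas phase (above the reactant as the data set optimised it on its own) of channel 2 and that of channel 1 lie 0.1 kcal/mol apart, which counts as about the same. On the verdict between them, channel 1 and channel 2 are the same reaction, so there is no winner to name.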